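The drawing has two carbonyl carbons bonded to each other in one partner and a methyl group on the imine carbon of the other: `CC1O[C:9](=O)[C:6]1=O.[H]/[N:2]=[CH:1]/C>>CC1O[C:9](=O)[CH:1](C)[NH:2][C:6]1=O`. The bonds that change in this step: a carbon-carbon bond forms, a carbon-nitrogen bond forms, a carbon-carbon bond breaks and a carbon-nitrogen double bond becomes a single bond; the members of its class, steps that start from two molecules, drawn from a public data set and recomputed here, share this pattern. For the class it counts which bonds change and which of them share an atom, nothing else in the molecules; no member has more than 10 non-hydrogen atoms.

One partner is a four-membered cyclic ester with a ketone in the ring. Going round it, there is a carbon bearing a methyl group and a hydrogen, then the ring oxygen, then the ester carbon C9, then the ketone carbon C6, which is bonded in turn to the methyl-bearing carbon. C9 carries its carbonyl oxygen and the ring oxygen. C6 carries its carbonyl oxygen and the methyl-bearing ring carbon. The two carbonyl groups are neighbours, joined by the C9-C6 bond, and neither of these carbons bears a hydrogen. The other partner is an imine: C1 bears a methyl group and a hydrogen, N2 bears one hydrogen, and a double bond joins the two.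

The imine carbon C1 attaches to the ester carbon, and C1-C9 forms. The imine nitrogen attaches to the ketone carbon, and N2-C6 forms. C9-C6 breaks, and C1-N2 drops to a single bond. At the saddle point C1, N2, C6 and C9 make up a ring of four atoms. The product is a six-membered ring with the two imine atoms set between C9 and C6: C9 is an ester carbon bonded to C1, C6 is an amide carbon bonded to N2, and C1 is a saturated carbon bonded to N2 by a single bond.

On geometries from B3LYP-D3(BJ)/def2-SVP throughout: electronic energies in the gas phase, with barriers from the separated molecules. +6.5 kcal/mol: by so much this step's barrier moves from B3LYP-D3(BJ)/def2-SVP, 34.0 kcal/mol, to ωB97M-V/def2-TZVP, 40.5 kcal/mol. The class's own record, 44 steps computed alike: a median move of +5.5 kcal/mol, eight of ten from +3.4 kcal/mol to +7.5 kcal/mol: this step lies inside that span. For a next step of this class computed alike, add the class's median to its barrier at B3LYP-D3(BJ)/def2-SVP and allow 2.1 kcal/mol either way for the barrier at ωB97M-V/def2-TZVP: the sum lay that near in eight of ten or more of the steps counted. This step's own barriers, 34.0 kcal/mol at B3LYP-D3(BJ)/def2-SVP and 40.5 kcal/mol at ωB97M-V/def2-TZVP, differ by 6.5 kcal/mol; the sum with the median, 39.5 kcal/mol, is 1.0 kcal/mol off, within the allowance. The 44 steps counted include this step.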